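`CC[N-:8]/[N+:7](C)=[N:1]/C.FC(F)(F)[C:5]#[CH:2]`

Notes to self on one step.

First, the forecaster thought of the formal negative charge on N8. The step as drawn: `CC[N-:8]/[N+:7](C)=[N:1]/C.FC(F)(F)[C:5]#[CH:2]>>CC[N:8]1[N:7](C)[N:1](C)[C:5](C(F)(F)F)=[CH:2]1`. As drawn, from left to right, this step is a 1,3-dipolar cycloaddition of an azimine to an alkyne. Partner A is `CC[N-:8]/[N+:7](C)=[N:1]/C`, which bears N1, N7 and N8, and partner B is `[CH:2]#[C:5]C(F)(F)F`, which bears C2 and C5.

Reading the drawing: N1 and N7 each carry a methyl group, N8 carries an ethyl group, C5 bears the trifluoromethyl group and C2 bears a hydrogen. Two bonds form, N1-C5 and N8-C2. The product holds a five-membered ring made of N1, N7, N8, C2 and C5, with C5 and C2 joined by a double bond, and N1-N7 has dropped from a double bond to a single bond.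

The forecaster reasoned that N8 should be the nucleophilic end of the dipole, with the biggest coefficient in its highest occupied orbital. It reasoned that the trifluoromethyl group on C5 should make the alkyne electron-poor. The lowest empty orbital of the alkyne was thought to lean toward the terminal carbon C2. The forecaster concluded that N8 reaching for C2 should be the main interaction. N8-C2 should then be the shorter forming bond at the transition state. N1-C5 should stay longer, since it joins a neutral nitrogen to the substituted carbon. The forecaster guessed a definite length for each of the two.

The forecaster argued that closing a conjugated ring should release a great deal of energy, but was probably mistaken to assume conjugation around this ring, which is not aromatic and has C5-C2 as its only double bond. That release should place the transition state early, with both forming bonds long. The forecaster pictured a narrow orbital gap between the dipole and the alkyne as the main help to the barrier. It assumed that locking the two partners into a cycle would cost some free energy. The forecaster guessed one figure for the barrier from the complex out of these two thoughts.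

Now the calculation, beginning with the geometry of the saddle point. The optimised structure has an N8-C2 distance of 2.08 Å at the transition state. The forecast of 2.15 Å for N8-C2 came out 0.07 Å too long, which counts as a hit. The other new bond comes out as an N1-C5 distance of 2.32 Å. The forecast of 2.45 Å for N1-C5 came out 0.13 Å too long, which counts as a hit. The finished ring then has an N8-C2 distance of 1.40 Å at the product end of the path and an N1-C5 distance of 1.42 Å.

Lengths alone leave open how far the bonding has gone, so bond orders are the next thing to look at. Charges are IAO charges and bond orders are Wiberg bond orders in the IAO basis, at B3LYP-D3(BJ)/def2-SVP. The two new bonds show N8-C2 with a bond order of 0.35 at the transition state and N1-C5 with a bond order of 0.24. N8-C2 has covered 30% of the way to its product bond order, and N1-C5 has covered 22% of the way to its product bond order. On average the two forming bonds stand at 26% of their change in bond order. On where the saddle point sits along the path: the blind forecast that the transition state would be early holds: this is an early transition state. The path runs in one stage. The bonds already present in the two partners stand at C5-C2 with a bond order of 2.50 at the transition state, N1-N7 with a bond order of 1.38 and N8-N7 with a bond order of 1.30.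

Next, the charge on each partner at this point. Partner A has given up 0.16 e of charge at the transition state, and partner B has taken up 0.16 e of charge at the transition state. Then the frontier orbitals, taken in both directions. The gap from the HOMO of partner B to the LUMO of partner A at B3LYP-D3(BJ)/def2-SVP, 8.2 eV, is larger than the gap from the HOMO of partner A to the LUMO of partner B at B3LYP-D3(BJ)/def2-SVP, 5.0 eV.

Now the energies. Energies are given in free energy (low modes after Grimme, 1 atm) at M06-2X/def2-TZVP//B3LYP-D3(BJ)/def2-SVP in the gas phase, unless something else is named, and a barrier is counted from the complex of the two partners. What each partner pays for its shape at the saddle point comes before the barrier itself. The electronic distortion energy of partner A at B3LYP-D3(BJ)/def2-SVP in the gas phase, 20.8 kcal/mol, is larger than that of partner B, 9.9 kcal/mol. Against that stands an electronic interaction energy of -16.6 kcal/mol between the two distorted partners at the transition state at B3LYP-D3(BJ)/def2-SVP in the gas phase. For the whole step, the calculation has a reaction energy in free energy (low modes after Grimme, 1 atm) between the minima at the two ends of the path at M06-2X/def2-TZVP//B3LYP-D3(BJ)/def2-SVP in the gas phase that comes to -49.6 kcal/mol. That leaves the climb, with a barrier in free energy (low modes after Grimme, 1 atm) above the complex of the two partners at M06-2X/def2-TZVP//B3LYP-D3(BJ)/def2-SVP in the gas phase that comes to 13.2 kcal/mol. The blind forecast of 14.0 kcal/mol for the barrier in free energy (low modes after Grimme, 1 atm) above the complex of the two partners at M06-2X/def2-TZVP//B3LYP-D3(BJ)/def2-SVP in the gas phase came out 0.8 kcal/mol too high, which counts as a hit.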